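`[CH2:8]=[N+:5]=[N-:3].CC(=O)c1ccc([C:7]#[CH:2])cc1`

Look at what sits on the reacting atoms. C8 is a bare methylene end bonded to N5, and N5 carries the terminal nitrogen N3. On the other partner, C2 bears one hydrogen, while C7 bears a benzene ring with an acetyl group in the para position. Here is the step as drawn: `[CH2:8]=[N+:5]=[N-:3].CC(=O)c1ccc([C:7]#[CH:2])cc1>>CC(=O)c1ccc([C:7]2=[CH:2][CH2:8][N:5]=[N:3]2)cc1`. As drawn, from left to right, this step is a 1,3-dipolar cycloaddition of a diazo compound to an alkyne.

Which bonds must form? C8-C2 and N3-C7. The product ring has five atoms, with a carbon-carbon double bond between C2 and C7 and a nitrogen-nitrogen double bond between N5 and N3.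

What would you expect from the structures alone? The forecaster reasoned that the para acetyl group would make the alkyne a better acceptor and pull the barrier down. It reasoned that the aryl ring and the ketone conjugation would trim the climb further. The forecaster judged that trading the triple bond and the diazo unit for two strong new bonds would be strongly downhill.

Before you read any energy, note that the level is ωB97M-V/def2-TZVP//B3LYP-D3(BJ)/def2-SVP in the gas phase and the energies are given in electronic energy, unless something else is named; a barrier is counted from the separated molecules. So how high is the climb? The calculation finds a 15.8 kcal/mol barrier in electronic energy above the separated molecules at ωB97M-V/def2-TZVP//B3LYP-D3(BJ)/def2-SVP in the gas phase. On the height of that climb, the blind forecast of 15.0 kcal/mol for the barrier in electronic energy above the separated molecules at ωB97M-V/def2-TZVP//B3LYP-D3(BJ)/def2-SVP in the gas phase came out 0.8 kcal/mol too low, which counts as a hit.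

But is that the only number you can call the barrier? Take the kinds of energy in turn. With zero-point energy you meet a 17.2 kcal/mol barrier in electronic energy with zero-point energy above the separated molecules at ωB97M-V/def2-TZVP//B3LYP-D3(BJ)/def2-SVP in the gas phase. Enthalpy brings a 16.6 kcal/mol barrier in enthalpy above the separated molecules at ωB97M-V/def2-TZVP//B3LYP-D3(BJ)/def2-SVP in the gas phase.

The free energy of activation is the gap in free energy between the transition state and the starting state, the quantity on which a rate depends. Go to free energy and you meet a 27.8 kcal/mol barrier in free energy (harmonic, 1 atm) above the separated molecules at ωB97M-V/def2-TZVP//B3LYP-D3(BJ)/def2-SVP in the gas phase. Treat the low modes after Grimme and you find a 28.8 kcal/mol barrier in free energy (low modes after Grimme, 1 atm) above the separated molecules at ωB97M-V/def2-TZVP//B3LYP-D3(BJ)/def2-SVP in the gas phase. Move the standard state as well and you arrive at a 26.9 kcal/mol barrier in free energy (low modes after Grimme, 1 M) above the separated molecules at ωB97M-V/def2-TZVP//B3LYP-D3(BJ)/def2-SVP in the gas phase.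

Where does the count start? From the other zero you read a 19.1 kcal/mol barrier in electronic energy above the complex of the two partners at ωB97M-V/def2-TZVP//B3LYP-D3(BJ)/def2-SVP in the gas phase. In free energy, the same zero carries a 21.2 kcal/mol barrier in free energy (low modes after Grimme, 1 M) above the complex of the two partners at ωB97M-V/def2-TZVP//B3LYP-D3(BJ)/def2-SVP in the gas phase. Counted from the complex of the two partners the barrier in electronic energy at B3LYP-D3(BJ)/def2-SVP in the gas phase is 4.5 kcal/mol higher than counted from the separated molecules. The depth of the complex is no sharp number here: in a double-zeta basis close partners borrow each other's basis functions, and that lowers both the complex and the transition state by a few kcal/mol against the separated molecules.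

Where does the step lead? The path ends with a reaction energy in electronic energy between the minima at the two ends of the path at ωB97M-V/def2-TZVP//B3LYP-D3(BJ)/def2-SVP in the gas phase that comes to -54.8 kcal/mol. The geometry calculation has a reaction energy in electronic energy between the minima at the two ends of the path at B3LYP-D3(BJ)/def2-SVP in the gas phase that comes to -51.8 kcal/mol. The separated sides show a reaction energy in electronic energy between the separate, relaxed molecules of the two sides at ωB97M-V/def2-TZVP//B3LYP-D3(BJ)/def2-SVP in the gas phase that comes to -58.1 kcal/mol. The blind forecast of -50.0 kcal/mol for the reaction energy in electronic energy between the separate, relaxed molecules of the two sides at ωB97M-V/def2-TZVP//B3LYP-D3(BJ)/def2-SVP in the gas phase came out 8.1 kcal/mol too high.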